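Question: for the step `C=C(C[CH:9]=[CH2:4])[CH:7]([OH:2])[OH:6]>>C=C(C[CH:9]([OH:2])[CH3:4])[CH:7]=[O:6]`, how high is the barrier, how long are the changing bonds at the saddle point, and where on the path does the saddle point lie?

The forecaster could see the two drawn structures, the list of bonds that change, the method and the medium. It could see no energy, no optimised geometry, no bond order and no charge. The reactant `[CH2:4]=[CH:9]CC(=C)[CH:7]([OH:2])[OH:6]` carries two hydroxyl groups on C7. A methylene group and one further carbon separate C7 from the vinyl group made of C9 and C4. In the product `C=C([CH:7]=[O:6])C[CH:9]([CH3:4])[OH:2]` one hydroxyl group has moved. C9-O2 forms and C7-O2 breaks. The hydrogen of the other hydroxyl group moves as well. C4-H6 forms and O6-H6 breaks. C7-O6 rises to a double bond, and C9-C4 drops to a single bond. The six reacting atoms O2, C7, O6, H6, C4 and C9 close a ring at the transition state.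

From these structures the forecaster reasoned toward its barrier as follows. It reasoned that a whole hydroxyl group passing from one carbon to another would need its oxygen bonded in part to both carbons at once. The forecaster argued that the tether between C7 and C9 would force a folded arrangement, and that the old and the new bond to oxygen could not lie on one line. A costly passage was therefore expected. The forecaster judged the hydrogen transfer to be the easier part of the step. The bond from O6 to H6 should thus be stretched but still intact at the saddle point. The new bond from C9 to O2 should still be long there, since the forecaster thought that bonding of oxygen to an alkene carbon would develop behind the hydrogen motion. For the position of the saddle point the forecaster weighed two pulls. It expected the release of energy to shift the saddle point toward the reactant, and it expected the cost of the oxygen migration to shift it toward the product. The forecaster concluded that the two would balance.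

Now the calculation, beginning with geometry. On the hydrogen side, the optimised reactant has an O6-H6 distance of 0.97 Å at the reactant end of the path, and the saddle point has an O6-H6 distance of 1.39 Å at the transition state. The forecast of 1.25 Å for O6-H6 was 0.14 Å too short, which counts as a hit. The receiving carbon is reached with a C4-H6 distance of 1.28 Å, against a C4-H6 distance of 1.10 Å at the product end of the path. On the oxygen side, the departing bond starts with a C7-O2 distance of 1.41 Å at the reactant end of the path and stands at the saddle point with a C7-O2 distance of 1.59 Å at the transition state. The bond that takes its place shows a C9-O2 distance of 1.94 Å, on its way to a C9-O2 distance of 1.42 Å at the product end of the path. For this carbon-oxygen contact, the blind forecast of 2.00 Å for C9-O2 at the transition state was 0.06 Å too long, which counts as a hit.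

The energy comes next, and it needs a convention: the level is ωB97M-V/def2-TZVP//B3LYP-D3(BJ)/def2-SVP in the gas phase and the energies are given in electronic energy, unless something else is named; a barrier is counted from the minimum at the reactant end of the path. The climb from the diol to the six-membered saddle point comes out as a 56.5 kcal/mol barrier in electronic energy above the minimum at the reactant end of the path at ωB97M-V/def2-TZVP//B3LYP-D3(BJ)/def2-SVP in the gas phase. The blind forecast of 49.0 kcal/mol for the barrier in electronic energy above the minimum at the reactant end of the path at ωB97M-V/def2-TZVP//B3LYP-D3(BJ)/def2-SVP in the gas phase was 7.5 kcal/mol too low. Across the whole step the computed balance is a reaction energy of -7.9 kcal/mol in electronic energy between the minima at the two ends of the path at ωB97M-V/def2-TZVP//B3LYP-D3(BJ)/def2-SVP in the gas phase.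

What remains is how far each bond has come at the top, and here charges are IAO charges and bond orders are Wiberg bond orders in the IAO basis, at B3LYP-D3(BJ)/def2-SVP. For the hydrogen transfer, O6-H6 has made 62% of its change in bond order at the transition state, and C4-H6 has made 57% of its change in bond order. For the hydroxyl transfer, C9-O2 has made 45% of its change in bond order, and C7-O2 has made 28% of its change in bond order. Between the two breaking bonds, O6-H6 is further along than C7-O2 at the transition state. Over the set, the four forming and breaking bonds have made 48% of their change in bond order on average at the transition state. As to the place of the saddle point on the path, the blind forecast that the transition state would be central holds: this is a central transition state.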